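`CO[B:3](OC)[CH2:1][CH:6]=[CH2:9].C[CH:7]=[O:4]`

Boron B3 in `CO[B:3](OC)[CH2:1][CH:6]=[CH2:9]` carries two methoxy groups and a three-carbon allyl chain, bound through its methylene carbon C1, with C6 in the middle and a double bond from C6 out to the methylene end C9. The aldehyde `C[CH:7]=[O:4]` has a methyl group and a hydrogen on C7, and C7 is double-bonded to O4. On the other side stands one molecule, `CO[B:3](OC)[O:4][C@H:7](C)[CH2:9][CH:6]=[CH2:1]`, which holds the atoms of both partners. As drawn, from left to right, this step is an allylboration of an aldehyde. In the product, B3 holds three oxygens: its two methoxy groups and O4. O4 sits on C7, which carries its methyl group, its hydrogen and the chain through C9. Two bonds are new: B3-O4 forms, and C9-C7 forms. One bond is gone: C1-B3 breaks. Within the chain, C9-C6 drops to a single bond and C6-C1 rises to a double bond, and C1 is the methylene end on the product side. O4-C7 drops to a single bond. C7 is drawn as a stereocentre of one defined configuration in the product. The comparison is of electronic energies in the gas phase; only the level of the energy changes: the geometries are those of B3LYP-D3(BJ)/def2-SVP; a reaction energy is the difference between the separate, relaxed molecules of the two sides. This step's reaction energy reads -46.9 kcal/mol at M06-2X/def2-TZVP and -44.0 kcal/mol at ωB97M-V/def2-TZVP; the shift is +2.9 kcal/mol. Within the class, over 98 counted steps, the median shift is +2.6 kcal/mol and eight of ten fall between +2.1 kcal/mol and +3.1 kcal/mol; this step is among those counted and lies inside that span. With a further step of this class in hand, the class's rule gives its reaction energy at ωB97M-V/def2-TZVP as the one at M06-2X/def2-TZVP plus 2.6 kcal/mol, usually to within 0.5 kcal/mol, that span's farthest reach from its median; that margin is on the change of level alone. This step by the rule: -46.9 kcal/mol plus 2.6 kcal/mol comes to -44.3 kcal/mol; the value computed at ωB97M-V/def2-TZVP is -44.0 kcal/mol, a gap of 0.3 kcal/mol, inside the margin.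

How often such an estimate holds was counted on some computed cases of the class; for further cases it may hold less often.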